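`C[C@@:2]1(c2ccc(Br)cc2)[CH:8]=[CH:3][CH2:4][S:6]1(=O)=O`

I start with what is drawn. C2 carries a methyl group and a para-bromophenyl group. C2 has no hydrogen, and its other two neighbours are S6 and C8. S6 holds two oxygens and is bonded to C2 and to C4. C4 is a methylene group. C8 and C3 each carry one hydrogen and share the ring double bond, so C8 stands next to C2 and C3 stands next to C4. The ring has five members. The bromine sits on the aryl ring, and no bond to it changes. So sulfur has two different carbon neighbours: one quaternary, one a plain methylene.

Now the step as drawn: `C[C@@:2]1(c2ccc(Br)cc2)[CH:8]=[CH:3][CH2:4][S:6]1(=O)=O>>C/[C:2](c1ccc(Br)cc1)=[CH:8]/[CH:3]=[CH2:4].O=[S:6]=O`.

The step drawn here, read from left to right, is a cheletropic loss of sulfur dioxide from a 3-sulfolene to a diene.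

I read the bonds off that. Two bonds break: C2-S6 and C4-S6. S6 leaves with its two oxygens as one small molecule, so sulfur goes from four neighbours to two. C2-C8 rises to a double bond. C3-C4 rises to a double bond. C8-C3 drops to a single bond. So the four carbons C2, C8, C3 and C4 end as a diene chain, with the methyl and the aryl group on C2 and a methylene end at C4. C2 has a defined configuration as drawn. In the diene that configuration is gone, and the new double bond at C2 is drawn with a defined geometry. One molecule becomes two. That settles the bookkeeping.

What would one expect from these structures alone? The forecaster reasoned that one atom departs from both ends of a four-carbon unit. It concluded that a single transition state should carry the whole step, with no intermediate. To the forecaster the two bonds to sulfur were not equivalent. The forecaster argued that C2-S6 should be the weaker bond, since its cleavage would leave a tertiary benzylic centre. It expected C2-S6 to stretch ahead of C4-S6 along the path. The forecaster reasoned that the fragmentation would be uphill in electronic energy. It concluded that the transition state should lie late, with both carbon-sulfur bonds stretched. The forecaster judged that the methyl and aryl groups at C2 should bring the barrier down from that of an unsubstituted ring.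

Now I turn to the calculation. Before I touch an energy, one convention: energies are given in electronic energy at B3LYP-D3(BJ)/def2-SVP in the gas phase, unless something else is named, and a barrier is counted from the minimum at the reactant end of the path. The bond orders are of Wiberg's kind, in the IAO basis and the charges are IAO charges.

The overall shape comes first. The blind forecast that the path would run in one stage holds: the path runs in one stage.

I want three things from the path: where the top lies, what its height is, and how the two bonds to sulfur relate. I take them in turn. I watch those two bonds throughout, their lengths and their bond orders. My first stop is the top of the climb.

At 50% of the stretch of the path in which the bonds change the electronic energy at B3LYP-D3(BJ)/def2-SVP in the gas phase is 17.5 kcal/mol above the minimum at the reactant end of the path, with C2-S6 at 2.47 Å (bond order 0.26), C4-S6 at 2.21 Å (0.41).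

Where exactly does the transition state lie on this stretch? The transition state comes at 52% of the stretch of the path in which the bonds change. The blind forecast that the transition state would be late does not hold: judged by how far the bond changes have come, the transition state is central.

Now the height of that pass. The calculation gives a 17.5 kcal/mol barrier in electronic energy above the minimum at the reactant end of the path at B3LYP-D3(BJ)/def2-SVP in the gas phase. Right beside that comes a 31.6 kcal/mol barrier in electronic energy above the minimum at the reactant end of the path at ωB97M-V/def2-TZVP//B3LYP-D3(BJ)/def2-SVP in the gas phase. The blind forecast of 31.0 kcal/mol for the barrier in electronic energy above the minimum at the reactant end of the path at B3LYP-D3(BJ)/def2-SVP in the gas phase was 13.5 kcal/mol too high.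

Next I set the two bonds to sulfur against each other. Do they change one after the other, or in one motion? C2-S6 reaches half of its change at 41% of the stretch of the path in which the bonds change. C4-S6 reaches half of its change at 53% of that stretch. The blind forecast that C2-S6 would change before C4-S6 along the path has the numbers leaning in its favour: they put C2-S6 ahead, though not by enough on every measure for a firm call.

I move past the saddle and look at the same two bonds once more. I keep to the same pair, so that the two stops can be laid side by side.

At 76% of the stretch of the path in which the bonds change the electronic energy at B3LYP-D3(BJ)/def2-SVP in the gas phase is 13.0 kcal/mol above the minimum at the reactant end of the path, with C2-S6 at 2.68 Å (bond order 0.10), C4-S6 at 2.57 Å (0.15). The point at 76% of that stretch is not the path's end: its energy stands 14.2 kcal/mol above the minimum at the product end of the path. The whole path has a reaction energy in electronic energy between the minima at the two ends of the path at B3LYP-D3(BJ)/def2-SVP in the gas phase that comes to -1.2 kcal/mol. B3LYP-D3(BJ)/def2-SVP puts this step's reaction energy too low: on the same geometries ωB97M-V/def2-TZVP gives +10.5 kcal/mol. In electronic energy the step is therefore uphill, not downhill.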